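`O=[c:3]1[o:9][c:5](-c2ccc(-c3cccc(Cl)c3)o2)[n:8][s:2]1`

Of the bonds to be made and broken, the reaction holds only the second kind: C5-O9 and S2-C3 break in `O=[c:3]1[o:9][c:5](-c2ccc(-c3cccc(Cl)c3)o2)[n:8][s:2]1>>O=[C:3]=[O:9].Clc1cccc(-c2ccc([C:5]#[N+:8][S-:2])o2)c1`. The step drawn here, read from left to right, is a loss of carbon dioxide from a 1,3,4-oxathiazol-2-one to a nitrile sulfide. The reactant `O=[c:3]1[o:9][c:5](-c2ccc(-c3cccc(Cl)c3)o2)[n:8][s:2]1` is built on a five-membered ring of one sulfur, one nitrogen, one oxygen and two carbons. Its atoms run S2, C3, O9, C5, N8 and back to S2. C3 carries an exocyclic oxygen as a carbonyl group, and C5 carries a furan ring that bears a chlorophenyl group. Both breaking bonds are ring bonds, and O9 stands between them, joined to C3 and to C5. Cutting both divides the ring into two fragments. C3 and O9 leave with the exocyclic oxygen as carbon dioxide, `O=[C:3]=[O:9]`, where C3-O9 is drawn as a double bond. C5, N8 and S2 stay on the furan ring as the nitrile sulfide `[S-:2][N+:8]#[C:5]c1ccc(-c2cccc(Cl)c2)o1`, where C5-N8 is drawn as a triple bond, N8 carries a positive formal charge and S2 a negative one.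

The energies along the way need a stated footing: barriers are counted from the minimum at the reactant end of the path; unless something else is named they are given in electronic energy, in the gas phase, at B3LYP-D3(BJ)/def2-SVP. Where a bond's progress is given, bond orders are Wiberg bond orders in the IAO basis. The atoms to watch on the climb are C5, O9, S2 and C3, in the two ring bonds that break: at 27% of the stretch of the path in which the bonds change the electronic energy at B3LYP-D3(BJ)/def2-SVP in the gas phase is 27.0 kcal/mol above the minimum at the reactant end of the path, with C5-O9 at 1.76 Å (bond order 0.63), S2-C3 at 2.02 Å (0.77). Where does the transition state lie? The transition state comes at 49% of the stretch of the path in which the bonds change. How high does the energy stand at that saddle point? The calculation gives a 35.2 kcal/mol barrier in electronic energy above the minimum at the reactant end of the path at B3LYP-D3(BJ)/def2-SVP in the gas phase. Beside it stands a 43.4 kcal/mol barrier in electronic energy above the minimum at the reactant end of the path at ωB97M-V/def2-TZVP//B3LYP-D3(BJ)/def2-SVP in the gas phase. How far have the two breaking bonds moved by that point, taken over both? The two breaking bonds have made 62% of their change in bond order at the transition state, on average: by that measure (under 40% early, over 60% late) it is late; where it lies on the way, in per cent of the stretch, is another measure. Which of C5-O9 and S2-C3 has come further at the transition state? At the transition state, C5-O9 is further along than S2-C3. Do the two bonds change together or one after the other across the whole path? Along the path S2-C3 lags behind C5-O9. C5-O9 reaches half of its change at 34% of the stretch of the path in which the bonds change, and S2-C3 reaches half of its change at 49% of that stretch. Along the path the bonds change in one stage.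

Attention then returns to C5-O9 and S2-C3 beyond the saddle point: at 98% of the stretch of the path in which the bonds change the electronic energy at B3LYP-D3(BJ)/def2-SVP in the gas phase is 20.0 kcal/mol above the minimum at the reactant end of the path, with C5-O9 at 2.46 Å (bond order 0.02), S2-C3 at 2.69 Å (0.10). The point at 98% of that stretch is not the path's end: its energy stands 12.3 kcal/mol above the minimum at the product end of the path. The step has a 7.7 kcal/mol reaction energy in electronic energy between the minima at the two ends of the path at B3LYP-D3(BJ)/def2-SVP in the gas phase. This step's reaction energy is better taken from ωB97M-V/def2-TZVP, which on the same geometries gives +17.9 kcal/mol.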